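`[RhH2+:1]<-1<-2(<-[CH2:8]=[CH:7]2[C@@H](c2ccccc2)C2C(=[O:2])CC3(OC=2O)CCOCC3)(<-[OH:6]C)<-[P:5](c2c(cccc2)[P:3]1(C)C)(C)C`

A: On both sides of this step the spiro pair of oxygen-bearing rings, the phenyl group, the ring ketone at O2 and the enol hydroxyl beside it stay untouched: `[RhH2+:1]<-1<-2(<-[CH2:8]=[CH:7]2[C@@H](c2ccccc2)C2C(=[O:2])CC3(OC=2O)CCOCC3)(<-[OH:6]C)<-[P:5](c2c(cccc2)[P:3]1(C)C)(C)C>>[RhH+:1]<-1(<-[P:3](C)(C)c2c([P:5]1(C)C)cccc2)(<-[OH:6]C)[C@H:7]([C@@H](c1ccccc1)C1C(CC2(OC=1O)CCOCC2)=[O:2])[CH3:8]`

B: H6···O2 keeps the value 1.7 Å from start to end.

A: Both geometries and energies were computed with the neural network potential OrbMol v2.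

B: What sits on the metal?

A: The ligands on Rh1 at the start include bis(dimethylphosphino)benzene and methanol. The benzene ring carries P3 and P5, which form a chelate ring with Rh1, and the methanol oxygen carries H6. Beside them sit H1, a second hydride and the side-on alkene C7-C8, whose C7 holds the carbon bearing the phenyl group.

B: And what happens to them?

A: The drawing shows an insertion of an alkene into one rhodium-hydrogen bond of a cationic dihydride.

B: Which atoms move?

A: C8-H1 forms while Rh1-H1 and Rh1-C8 turn into an agostic contact. The terminal methylene C8 becomes a methyl group, and C7 becomes a stereocentre bonded to Rh1.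

B: What holds H1 once C8 has taken it?

A: Though it is not drawn, at the end H1 and C8 are still held by Rh1, an agostic contact.

B: How does the alkene lie before anything moves?

A: At the start the alkene is already lined up with the bond from Rh1 to H1.

B: Does the drawing tell us about a partner anion?

A: The system bears a single positive charge, with no counterion.

B: Then take the shape, beginning with the hydride. At the top Rh1-H1 measures 1.64 Å; it is 1.58 Å at the outset and 1.86 Å at the finish. Rh1-C8 goes from 2.28 Å through 2.24 Å at the top to 2.33 Å.

A: C7-C8 runs from 1.37 Å through 1.42 Å at the top to 1.49 Å. At the top Rh1-C7 is 2.15 Å, at the finish 2.07 Å. The angle Rh1-H1-C8 moves from 69° at the outset to about 90° at the top and to 97° at the finish.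

B: What do the phosphorus atoms do?

A: Rh1-P3 is 2.36 Å at the outset, 2.30 Å at the top and 2.22 Å at the finish. Rh1-P5 moves from 2.24 Å at the outset to 2.30 Å at the top and to 2.35 Å at the finish.

B: And the new bond?

A: C8-H1 is 1.18 Å at the finish. No length is given for C8-H1 at the saddle, where the method is less certain.

B: How were the energies refined?

A: OrbMol v2 approximates ωB97M-V/def2-TZVPD, and a small network trained at that level on like steps corrected its electronic energies.

B: Where do we set the zero?

A: Numbers mean gas-phase electronic energy, counted from the starting form.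

B: The insertion takes a climb of 6.1 kcal/mol to the saddle point.

A: The barrier is that of a single initial conformer.

B: One arrangement of the ligands was computed.

A: The step ends 1.5 kcal/mol above its start. That leaves 4.6 kcal/mol for the reverse step.

B: Does the moving atom add anything to these energies?

A: The electronic energies include no zero-point energy, while a hydrogen moves in this step.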